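Question: which bonds change in the step `c1(N([C:2](=[O:4])[O:6][C:8](C)([CH3:5])C)Cc2cccc(c2)C)[nH]c(=O)[nH]c(c1)=O>>[nH]1c(cc([nH]c1=O)=O)N([C:2]([OH:4])=[O:6])Cc1cccc(C)c1.[CH2:5]=[C:8](C)C`, what does its transition state look like, and how high is its barrier?

C8 carries three methyl carbons, and C5 is the one that bears H5. C8 is bonded through O6 to the carbonyl carbon C2, whose doubly bonded oxygen is O4. C2 also bears a nitrogen, and that nitrogen carries a methylbenzyl group and a uracil ring. The drawing shows a loss of isobutene from a tert-butyl carbamate. O4-H5 forms, while O6-C8 and C5-H5 break. In the drawn product C2-O4 becomes a single bond and C2-O6 rises to a double bond, and C8-C5 turns into a double bond in the alkene.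

From the structures one would expect the tertiary carbon C8 to stabilise developing positive charge through its three alkyl substituents. The forecaster pictured a transition state like a tight ion pair of a tert-butyl cation and a carbamate anion. It expected O6-C8 to be heavily stretched, with the hydrogen transfer coming afterwards. H5 should sit about even between C5 and O4 because a strongly charged carbonyl oxygen would pull it in. The forecaster argued that the electron-poor uracil ring would make the carbamate a better leaving group. It also expected a slightly less basic carbonyl oxygen. It judged that the leaving-group effect would dominate. The forecaster reasoned that the gas phase would keep the electronic barrier up, with nothing to stabilise the polar transition state.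

Now the geometry. The reactant has O6-C8 of length 1.47 Å at the reactant end and C5-H5 measuring 1.09 Å at the path's start, and the product has O4-H5 of length 0.98 Å at the end of the path. The saddle point between them shows lengths of 1.43 Å for O4-H5 and 2.22 Å for O6-C8 and 1.24 Å for C5-H5 in the transition state. The forecast of 1.32 Å for O4-H5 lay 0.11 Å too short. As for the breaking bond, the forecast of 2.25 Å for O6-C8 proved 0.03 Å too long.

How far has each bond changed in this picture? GFN2-xTB gave the Wiberg bond orders. The three bonds that form or break carry a bond order of 0.26 for O4-H5 at the saddle, a bond order of 0.19 for O6-C8 and a bond order of 0.56 for C5-H5. The bonds around them show a bond order of 1.38 for C2-O4, a bond order of 1.45 for C2-O6 and a bond order of 1.36 for C8-C5.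

How high is the step? The source of energies and structures is a neural network potential, OrbMol v2. The potential approximates ωB97M-V with def2-TZVPD. A small network taught on like steps at the potential's target DFT level corrected each electronic energy. The zero is the starting minimum, in gas-phase electronic energy. This step has a 40.3 kcal/mol barrier. The blind guess of 38.0 kcal/mol for the barrier came out 2.3 kcal/mol too low. For the products, the computation gives an energy change of 10.1 kcal/mol between the two end minima, where the products remain together as one complex. One initial conformer underlies the barrier. Zero-point energy is left out of the electronic energies, and a hydrogen moves in this step.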